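One group changes between `[CH:6]#[N+:5][CH2-:9].FC(F)(F)[C:2]#[N:4]>>FC(F)(F)[C:2]1=[N:4][CH2:9][N:5]=[CH:6]1` and `c1ccc([C:6]#[N+:5][CH2-:9])cc1.FC(F)(F)[C:2]#[N:4]>>FC(F)(F)[C:2]1=[N:4][CH2:9][N:5]=[C:6]1c1ccccc1`: the group on C6, a hydrogen in one structure and a phenyl ring in the other. Everything else is the same. I read the atoms. C6 ends a three-atom chain with N5 and C9. C2 carries the trifluoromethyl group and is triple-bonded to N4. Two bonds form: C6-C2 and C9-N4. C2-N4 and N5-C6 go from triple to double as drawn. The drawn product holds a five-membered ring. The changed group sits directly on C6, an atom that gains a bond.

I have three questions. What does the group do to the barrier? What happens at C6-C2, the bond on the changed atom? What happens at C9-N4, the new bond at the other end of the chain?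

The barrier comes now. I fix my terms: the level is ωB97M-V/def2-TZVP//B3LYP-D3(BJ)/def2-SVP in the gas phase and the energies are given in electronic energy, unless something else is named; a barrier is counted from the separated molecules. For this pair, from the hydrogen member to the phenyl member the barrier in electronic energy above the separated molecules at ωB97M-V/def2-TZVP//B3LYP-D3(BJ)/def2-SVP in the gas phase goes down by 1.3 kcal/mol, from -0.7 kcal/mol to -2.0 kcal/mol.

Next I look inside each transition state. I fix the second set of terms: the bond orders are of Wiberg's kind, in the IAO basis and the charges are IAO charges, at B3LYP-D3(BJ)/def2-SVP. To place both on the path: the transition state is early in both members. The bond on the changed atom comes up for inspection now. In the calculation, C6-C2 at the transition state of the hydrogen member, 2.19 Å, is shorter than that bond at the transition state of the phenyl member, 2.26 Å. I move along the chain to the other new bond. Here the optimised structures tell me that C9-N4 at the transition state of the hydrogen member, 2.62 Å, is longer than that bond at the transition state of the phenyl member, 2.53 Å.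

Charge is my next stop, on the atom that carries the group. The charge on C6 at the transition state of the hydrogen member, -0.12 e, is more negative than that at the transition state of the phenyl member, 0.01 e. I check the remaining reacting atoms too, and the two members are about the same in the charge on C9, the charge on C2 and the charge on N4, all at the transition state.

Where does each reaction end? The reaction energy in electronic energy between the separate, relaxed molecules of the two sides at ωB97M-V/def2-TZVP//B3LYP-D3(BJ)/def2-SVP in the gas phase for the hydrogen member, -73.7 kcal/mol, and that for the phenyl member, -73.4 kcal/mol, are about the same. One comparison of barriers remains. The barrier in electronic energy above the separated molecules at B3LYP-D3(BJ)/def2-SVP in the gas phase for the hydrogen member, -3.3 kcal/mol, is higher than that for the phenyl member, -5.7 kcal/mol.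

Which distance at the transition state goes along with the barrier in this pair?

In this pair the lower barrier in electronic energy above the separated molecules at ωB97M-V/def2-TZVP//B3LYP-D3(BJ)/def2-SVP in the gas phase goes with the shorter C9-N4 distance at the transition state.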